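What could the forecaster see? The structures, the bonds that change, the level, the medium and what was asked. What could it not see? Any number of the calculation. I look at the same drawing: `O=[c:9]1[o:2][n:6][c:4](-[c:1]2ccc(OC(F)(F)F)o2)[o:3]1>>O=[C:9]=[O:2].FC(F)(F)Oc1cc[c:1]([N:6]=[C:4]=[O:3])o1`.

The step drawn here, read from left to right, is a loss of carbon dioxide from a dioxazolone to an isocyanate (the Lossen type).

I read the left side first. The ring has five atoms: C9, O2, N6, C4 and O3. C9 carries an outer oxygen. C4 carries C1, and C1 belongs to a second five-membered ring, which holds the trifluoromethoxy group. Now the right side. C9 has left with O2 and its outer oxygen. N6 is bonded to C1 and to C4, and O3 sits on C4. I commit to the bookkeeping: C1-N6 forms, while C1-C4, N6-O2 and C9-O3 break. That makes one bond formed and three broken. C4-O3 rises to a double bond. O2-C9 rises to a double bond too.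

The forecaster reasoned that the release of carbon dioxide would give a large driving force. It expected that driving force to pull the transition state toward the reactant side. The bonds that break should then be stretched and stay near their resting lengths. C1-C4 was thought to be a strong carbon-carbon bond. The forecaster reasoned that this bond would lengthen only once nitrogen had started to become electron-deficient. The forecaster argued that loss of C9-O3 would free the carbon dioxide fragment. It expected that bond to be stretched and to stay near its resting length too. The forecaster expected a barrier typical of such a ring opening. It concluded that the transition state would be early rather than central.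

Now I turn to the calculation. It locates a saddle point with a single imaginary frequency of 449i cm-1. Which motions make up that mode? Of the stretching of the four forming and breaking bonds in the imaginary mode, N6-O2 makes up 42%. Of the stretching of the four forming and breaking bonds in the imaginary mode, C9-O3 makes up 35%. Of the stretching of the four forming and breaking bonds in the imaginary mode, C1-C4 makes up 0%.

I go to the geometry and take the bonds one at a time. I begin with the carbon-carbon bond. The optimised structures have C1-C4 measuring 1.44 Å at the reactant end of the path and C1-C4 measuring 1.49 Å at the transition state. The forecast of 1.75 Å for C1-C4 turned out 0.26 Å too long.

The ring bond to O3 is my next stop. Its two values are C9-O3 measuring 1.39 Å at the reactant end of the path and C9-O3 measuring 2.02 Å at the transition state. The forecast of 1.60 Å for C9-O3 turned out 0.42 Å too short.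

Two bonds remain. The weak ring bond between nitrogen and oxygen comes with N6-O2 measuring 1.41 Å at the reactant end of the path and N6-O2 measuring 1.92 Å at the transition state. The new bond to nitrogen appears with C1-N6 measuring 2.09 Å and C1-N6 measuring 1.36 Å at the product end of the path.

Next I need energies. Unless something else is named, an energy here is a free energy (harmonic, 1 M) at ωB97X-D/def2-SVP on geometries from B3LYP-D3(BJ)/def2-SVP in the gas phase and a barrier is counted from the reactant at its lowest located minimum. The step as a whole comes with a reaction energy of -54.8 kcal/mol between the separate, relaxed molecules of the two sides, in free energy (harmonic, 1 M) at ωB97X-D/def2-SVP//B3LYP-D3(BJ)/def2-SVP in the gas phase.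

Does the medium move the climb? Going from the gas phase to the SMD (solvation model based on density) continuum model of acetonitrile at B3LYP-D3(BJ)/def2-SVP, in electronic energy, moves the barrier, counted from the reactant at its lowest located minimum, by 0.3 kcal/mol: the two values count as about the same. Going from the gas phase to the SMD (solvation model based on density) continuum model of toluene at B3LYP-D3(BJ)/def2-SVP, in electronic energy, moves the barrier, counted from the reactant at its lowest located minimum, by 0.2 kcal/mol: the two values count as about the same.

Now the climb itself, in free energy. With the saddle point and the minima on both sides kept as optimised at B3LYP-D3(BJ)/def2-SVP, the barrier in free energy (harmonic, 1 M) above the reactant at its lowest located minimum in the gas phase comes to 36.6 kcal/mol at B3LYP-D3(BJ)/def2-SVP, 43.6 kcal/mol at PBE0-D3(BJ)/def2-SVP, 40.9 kcal/mol at PBE0-D3(BJ)/def2-TZVP, 38.2 kcal/mol at ωB97X-D/6-311+G(d,p) and 44.1 kcal/mol at ωB97X-D/def2-SVP. The blind forecast of 31.0 kcal/mol for the barrier in free energy (harmonic, 1 M) above the reactant at its lowest located minimum at ωB97X-D/def2-SVP//B3LYP-D3(BJ)/def2-SVP in the gas phase turned out 13.1 kcal/mol too low.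

One question is left: how far along is this saddle point? By bond order is meant the Wiberg bond order in the IAO basis, by charge the IAO charge, at B3LYP-D3(BJ)/def2-SVP. I compare the breaking bonds. The bond order of C1-C4 at the transition state, 0.90, is larger than that of N6-O2, 0.37. The bond order of N6-O2 at the transition state, 0.37, is larger than that of C9-O3, 0.26. The double bonds of the products also count here, and the saddle point has a bond order of 1.46 for C4-O3 at the transition state and a bond order of 1.63 for O2-C9. For one ring oxygen the calculation has a charge of -0.29 e on O3 at the reactant end of the path beside a charge of -0.45 e on O3 at the transition state. For the other ring oxygen it has a charge of -0.21 e on O2 at the reactant end of the path beside a charge of -0.31 e on O2 at the transition state.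

I take the progress bond by bond. C9-O3 has covered 73% of the way to its product bond order. N6-O2 has covered 64% of the way to its product bond order. C1-C4 has covered 17% of the way to its product bond order. C1-N6 has covered 17% of the way to its product bond order. Across the set, the four forming and breaking bonds have made 43% of their change in bond order on average. The blind forecast that the transition state would be early does not hold: this is a central transition state.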